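Notes on one fork. Both paths start from the same two molecules, `CCC(=O)[N-:7][N+:6](C)=[CH2:8]` and `FC(F)[C:9]#[CH:5]`. In the first molecule, C8 is a methylene end doubly bonded to N6, and N6 carries a methyl group and the formal plus charge. N7, next to it, carries the formal minus charge and a propanoyl group. In the second molecule, a triple bond joins C9, which holds the difluoromethyl group, to C5, the terminal carbon with its hydrogen. What differs between the paths is which end meets which.

Written out, the first path is `CCC(=O)[N-:7][N+:6](C)=[CH2:8].FC(F)[C:9]#[CH:5]>>CCC(=O)[N:7]1[N:6](C)[CH2:8][CH:5]=[C:9]1C(F)F` and its rival is `CCC(=O)[N-:7][N+:6](C)=[CH2:8].FC(F)[C:9]#[CH:5]>>CCC(=O)[N:7]1[N:6](C)[CH2:8][C:9](C(F)F)=[CH:5]1`. On the substituted carbon at nitrogen path, C8-C5 forms and N7-C9 forms. On the substituted carbon at carbon path, C8-C9 forms and N7-C5 forms. Either way the product is a five-membered ring with the two nitrogens side by side. On both paths C8-N6 drops to a single bond, and the triple bond of the starting molecule is a double bond in each product.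

The two products differ in where the difluoromethyl group sits. Going round the ring of `CCC(=O)[N:7]1[N:6](C)[CH2:8][CH:5]=[C:9]1C(F)F`, I read N7, N6, C8, C5, C9, with the group on C9 and C9 bonded to N7. Going round `CCC(=O)[N:7]1[N:6](C)[CH2:8][C:9](C(F)F)=[CH:5]1`, I read N7, N6, C8, C9, C5, with the group again on C9, now bonded to C8.

Distances alone tell only part of the story, so I'm tracking bond orders as well: the bond orders are of Wiberg's kind, in the IAO basis, at B3LYP-D3(BJ)/def2-SVP. Open questions for these notes: Which orientation has the lower barrier? Which product lies lower? How far have the new bonds come at each transition state, and how evenly?

Take the substituted carbon at nitrogen path. The two pairs of atoms have to approach each other, so the distances come first. In the calculation, the saddle point has C8-C5 at 2.20 Å and N7-C9 at 2.38 Å at the transition state of the substituted carbon at nitrogen path. For the bond orders at that structure, the two forming bonds have made 25% of their change in bond order on average.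

Now the same questions for the substituted carbon at carbon path, where C8 meets C9 and N7 meets C5. Its optimised saddle point has C8-C9 at 2.36 Å and N7-C5 at 2.24 Å at the transition state of the substituted carbon at carbon path. Here the two forming bonds have made 23% of their change in bond order on average.

Next come the heights of the two saddle points. What follows is electronic energy at ωB97M-V/def2-TZVP on geometries from B3LYP-D3(BJ)/def2-SVP in the gas phase, with each barrier counted from the separated molecules, wherever nothing else is named. The barrier in electronic energy above the separated molecules at ωB97M-V/def2-TZVP//B3LYP-D3(BJ)/def2-SVP in the gas phase on the substituted carbon at nitrogen path, 9.7 kcal/mol, and that on the substituted carbon at carbon path, 8.9 kcal/mol, are about the same. Written as a gap, the barrier in electronic energy above the separated molecules at ωB97M-V/def2-TZVP//B3LYP-D3(BJ)/def2-SVP in the gas phase of the substituted carbon at carbon path and that of the substituted carbon at nitrogen path lie 0.8 kcal/mol apart, which counts as about the same. For the verdict, the substituted carbon at carbon path and the substituted carbon at nitrogen path lie too close to name a winner.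

Now for what sets the two transition states apart, one question at a time. How do the shares of bond change compare? The mean share of their change in bond order that the two forming bonds have made at the transition state of the substituted carbon at nitrogen path, 25%, and that at the transition state of the substituted carbon at carbon path, 23%, are about the same. Where on the path do the two saddle points sit? The transition state is early in both paths. How evenly do the two new bonds share the change on each path? The synchronicity at the transition state of the substituted carbon at carbon path, 1.00, is larger than that at the transition state of the substituted carbon at nitrogen path, 0.80. And on the second path, does either new bond stand out? At the transition state of the substituted carbon at carbon path, C8-C9 and N7-C5 are about equally far along.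

Now the other end of each path, the two rings with the difluoromethyl group in its two places. The reaction energy in electronic energy between the separate, relaxed molecules of the two sides at ωB97M-V/def2-TZVP//B3LYP-D3(BJ)/def2-SVP in the gas phase on the substituted carbon at carbon path, -70.2 kcal/mol, is lower than that on the substituted carbon at nitrogen path, -68.3 kcal/mol.

One last pair of barriers is worth keeping for later, to set beside the first pair. The barrier in electronic energy above the separated molecules at B3LYP-D3(BJ)/def2-SVP in the gas phase on the substituted carbon at nitrogen path, 3.8 kcal/mol, and that on the substituted carbon at carbon path, 4.2 kcal/mol, are about the same.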